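A: How far does the barrier of this step move between two kinds of calculation, and what do I allow for on a next step of its class?

B: Begin with the groups on the reacting atoms, as drawn here: `[CH:1]#[N+:5][NH-:4].[CH2:2]=[O:9]>>[CH:1]1=[N:5][NH:4][CH2:2][O:9]1`. The step drawn here, read from left to right, is a 1,3-dipolar cycloaddition of a nitrile imine to a carbonyl group. The nitrile imine, `[CH:1]#[N+:5][NH-:4]`, is a chain of three heavy atoms. C1 stands at one end and bears one hydrogen. N5 stands in the middle, bears no hydrogen and carries the formal positive charge. N4 stands at the other end, bears one hydrogen and carries the formal negative charge. A triple bond joins C1 to N5, and a single bond joins N5 to N4. In the carbonyl partner, `[CH2:2]=[O:9]`, C2 bears two hydrogens and is joined by a double bond to O9, which bears nothing further. Hydrogen is the only substituent on either molecule.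

Two bonds form between the molecules. C1-O9 forms, joining the carbon end of the chain to the carbonyl oxygen. N4-C2 forms, joining the nitrogen end of the chain to the carbonyl carbon. In the same step, C1-N5 drops to a double bond and O9-C2 drops to a single bond.

The product has a new five-membered ring, and both formal charges are gone. C1 now bears its hydrogen, O9 and a double bond to N5. N4 bears its hydrogen, N5 and C2. C2 bears its two hydrogens, N4 and O9.

Barriers from the separated molecules, in electronic energy, in the gas phase, on geometries optimised at B3LYP-D3(BJ)/def2-SVP. At M06-2X/def2-TZVP this step's barrier is 5.7 kcal/mol, at ωB97M-V/def2-TZVP 4.5 kcal/mol: a move by -1.2 kcal/mol. Its class, 39 steps computed alike, has a median of -2.0 kcal/mol for that change, with eight of ten from -3.3 kcal/mol to -1.5 kcal/mol: this step lies over the upper end of that span. For a next step of this class computed alike: add the class's median to the barrier at M06-2X/def2-TZVP and allow for 1.3 kcal/mol: in eight of ten or more of these steps the sum lay that near the barrier at ωB97M-V/def2-TZVP. For this step too the sum came within the allowance: 3.7 kcal/mol, 0.8 kcal/mol from its barrier at ωB97M-V/def2-TZVP; the allowance is the longer of the span's two sides, so a step beyond the span's nearer end can still lie within the allowance; without the median added the miss is 1.2 kcal/mol; this step is itself among the 39 steps counted.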